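Which bonds have to be made and broken here? Take the reaction as drawn: `COC(=O)[CH-:1][S@+:6](C)[CH2:2][C:9](Br)=[CH2:5]>>COC(=O)[C@@H:1]([CH2:5][C:9](Br)=[CH2:2])[S:6]C`. C5-C1 forms, and C2-S6 breaks. The step drawn here, read from left to right, is a [2,3]-sigmatropic rearrangement of an allylic sulfonium or ammonium ylide.

What are you looking at on the left? It is a single molecule, and all the reacting atoms belong to one chain. C1 carries a formal negative charge, one hydrogen and the methyl ester group, and it is bonded to S6. S6 carries the formal positive charge and three carbon substituents: C1, a methyl group and C2. C2 is a methylene group bonded to C9. C9 bears a bromine atom and is double-bonded to C5, a methylene end. The chain runs from C1 through S6, C2 and C9 to C5, and you can see that its two ends, C1 and C5, are the atoms that become bonded.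

What happens to the double bond? C9-C2 rises to a double bond, and C5-C9 drops to a single bond. The bromine stays on C9, the methyl group stays on S6, and the ester group stays on C1.

What is new in the product? C1 now bears a hydrogen, the ester group, S6 and C5. S6 is a neutral sulfur that bears C1 and its methyl group, and C2 is now the methylene end of the double bond. No formal charge is left. S6 is drawn with a defined configuration in the reactant, and C1 is drawn with one in the product.

Geometries from B3LYP-D3(BJ)/def2-SVP; on them electronic energies in the gas phase, barriers from the reactant at its lowest located minimum. From B3LYP/def2-SVP to B3LYP-D3(BJ)/def2-SVP this step's barrier goes from 8.3 kcal/mol to 7.5 kcal/mol: by -0.8 kcal/mol. Its class, 31 steps computed alike, has a median of -0.6 kcal/mol for that change, with eight of ten from -1.5 kcal/mol to +0.1 kcal/mol: this step lies inside that span. Add the class's median to a barrier at B3LYP/def2-SVP: in eight of ten or more of these steps the sum lay within 0.9 kcal/mol of the barrier at B3LYP-D3(BJ)/def2-SVP; on a next step of the class allow for as much. This step's own sum, 7.7 kcal/mol, misses its barrier at B3LYP-D3(BJ)/def2-SVP by 0.2 kcal/mol: within the allowance; with nothing added the two barriers lie 0.8 kcal/mol apart; this step is itself among the 31 steps counted. B3LYP-D3(BJ)/def2-SVP puts this step's barrier too low: on the same geometries ωB97M-V/def2-TZVP gives 16.1 kcal/mol.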